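The bonds to be made and broken can be read from the labelled reaction: `[CH:2]#[N+:8][CH2-:5].COC(OC)[C:1]#[CH:3]>>COC(OC)[C:1]1=[CH:3][CH:2]=[N:8][CH2:5]1`. The step drawn here, read from left to right, is a 1,3-dipolar cycloaddition of a nitrile ylide to an alkyne. Two bonds have to be made, C2-C3 and C5-C1, and no pair of atoms bonded on the left stands apart on the right. The left side has two molecules. The ylide `[CH:2]#[N+:8][CH2-:5]` is a chain of three heavy atoms: C2 carries one hydrogen and a triple bond to N8, N8 bears the formal positive charge, and C5 is a methylene end with the formal negative charge. The alkyne `COC(OC)[C:1]#[CH:3]` has a triple bond between C3 and C1; C3 carries one hydrogen, and C1 carries an acetal carbon with one hydrogen and two methoxy groups. The right side is one molecule, `COC(OC)[C:1]1=[CH:3][CH:2]=[N:8][CH2:5]1`, with a five-membered ring of C1, C3, C2, N8 and C5 and no formal charges. In it C3 and C1 are joined by a double bond, and the carbon-nitrogen link at C2 is a double bond as well. The new C5-C1 bond joins the methylene end to the alkyne carbon with the acetal group, and the new C2-C3 bond joins the two carbons that carry one hydrogen each. Both levels are run on one set of geometries, from B3LYP-D3(BJ)/def2-SVP; the energies are electronic, in the gas phase; each reaction energy is taken between the separate, relaxed molecules of the two sides. This step's reaction energy is -90.7 kcal/mol at B3LYP/def2-SVP and -96.6 kcal/mol at B3LYP-D3(BJ)/def2-SVP: the reaction energy shifts by -5.9 kcal/mol. Within the class, over 296 counted steps, the shift has its median at -7.3 kcal/mol; -9.4 kcal/mol to -5.8 kcal/mol holds eight of ten; this step is among those counted and lies inside that span. For a further step of this class, take 7.3 kcal/mol off the value at B3LYP/def2-SVP, and the result estimates its reaction energy at B3LYP-D3(BJ)/def2-SVP, with a margin of 2.1 kcal/mol, as far as that span reaches from the median; what the margin covers is the shift's spread among the counted steps, not the error of either level. Worked on this step, -90.7 kcal/mol less 7.3 kcal/mol makes -98.0 kcal/mol, where B3LYP-D3(BJ)/def2-SVP gives -96.6 kcal/mol; 1.4 kcal/mol apart, inside the margin.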